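`C[C@@]1(c2ccccc2)C[C@@H:4]2[C:7](=O)[O:2][C@H:5]1[CH:3]=[CH:1]2>>O=[C:7]=[O:2].C[C@@]1(c2ccccc2)C[CH:4]=[CH:1][CH:3]=[CH:5]1`

`CC1(C)C[C@H:4]2[C:7](=O)[O:2][C@@H:5]1[CH:3]=[CH:1]2>>O=[C:7]=[O:2].CC1(C)C[CH:4]=[CH:1][CH:3]=[CH:5]1`

The pair shown is made of two reactions of a single class: each time, from left to right as drawn, a retro-Diels-Alder loss of carbon dioxide from the bicyclic adduct of a 2-pyrone and an alkene.

The single change between the two structures is one group on a ring carbon that bears no label: the phenyl member has a phenyl group there, the methyl member a methyl group, and in both members that carbon also carries a methyl group. On the left-hand side of each reaction stands one molecule, the bicyclic adduct, in which the bridgehead atoms C4 and C5 are joined by three bridges of two atoms each: C7 and O2, with a carbonyl oxygen on C7; C1 and C3, doubly bonded to each other; and the group-bearing carbon with a methylene carbon. On the right-hand side stand two molecules, carbon dioxide and a six-membered carbocycle with two double bonds. The changes are the same for both members. C4-C7 breaks and C5-O2 breaks. O2-C7 rises to a double bond, which gives carbon dioxide from C7 and its two oxygens. C1-C3 drops to a single bond, while C4-C1 and C3-C5 rise to double bonds, which places the diene in the ring along C4, C1, C3 and C5. The changed group stands on the carbon bonded to C5, next to an atom whose bonds change: on the left-hand side beside the bridgehead C5, on the right-hand side beside the diene end C5. On both sides the methylene carbon separates that carbon from C4.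

Two reaction energies within 1.0 kcal/mol of each other are too close to call; otherwise the more negative one is named as the lower; structures are not part of the comparison: reactants and products are the gas-phase ones in both media; what is compared throughout is the electronic reaction energy at B3LYP-D3(BJ)/def2-SVP; a reaction energy is, for both members, the difference between the separate, relaxed molecules of the two sides, left-hand side subtracted from right-hand side.

The phenyl member's reaction energy in the gas phase amounts to -4.4 kcal/mol, the methyl member's to -3.0 kcal/mol: a difference of 1.4 kcal/mol, and the phenyl member lies lower.

For the reaction energy in a conductor-like polarizable continuum model of acetonitrile the calculation returns -0.5 kcal/mol for the phenyl member and 0.6 kcal/mol for the methyl member: the phenyl member is lower in reaction energy by 1.1 kcal/mol.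

Run the methyl member's reaction forwards and the phenyl member's backwards, on paper: the energy of that exchange is the methyl member's reaction energy less the phenyl member's.

The shifts from the gas phase to the conductor-like model of acetonitrile are +3.9 kcal/mol (the phenyl member) and +3.6 kcal/mol (the methyl member); the difference reads +1.4 kcal/mol in the gas phase and +1.1 kcal/mol in the conductor-like model of acetonitrile and so changes by 0.3 kcal/mol.

Within the class (107 counted pairs from 109 reactions), signs aside, the median is 3.6 kcal/mol for a reaction energy's shift and 0.5 kcal/mol for a difference's change, and 0.9 kcal/mol bounds the change in eight pairs out of ten; 50 pairs can be ranked in the gas phase, and in the conductor-like model of acetonitrile the ranking is unchanged in 41, reversed in none and lost, as too close, in 9; this pair is one of the pairs counted for the class.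

Given a further pair from this class, carry the difference in the gas phase over unchanged; eight times out of ten the difference in the conductor-like model of acetonitrile lies within 0.9 kcal/mol of that; the ranking is kept in 41 of 50 ranked pairs; a difference changes by 0.5 kcal/mol in the median, a reaction energy on its own shifts by 3.6 kcal/mol: at least twice as much; whether the continuum model is right in itself, these counts do not say.

The rule, applied to this pair, misses by 0.3 kcal/mol, within the 0.9 kcal/mol allowed; and the phenyl member keeps the lower reaction energy from the gas phase to the conductor-like model of acetonitrile.

How often such an estimate holds was counted on some computed cases of the class; for further cases it may hold less often.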